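Question: in the step `O=[C:6]=[C:7](C(F)(F)F)C(F)(F)F.[CH:9]#[CH:8]>>O=[C:6]1[C:7](C(F)(F)F)(C(F)(F)F)[CH:8]=[CH:9]1`, which bonds between the labelled atoms change, and what does the step's reaction energy come to? Two trifluoromethyl groups sit on C7, the end carbon of the cumulated chain in `O=[C:6]=[C:7](C(F)(F)F)C(F)(F)F`, and an oxygen sits on its neighbour C6, the carbonyl carbon of that chain. One hydrogen sits on each of the two carbons of `[CH:9]#[CH:8]`, C8 and C9. The step drawn here, read from left to right, is a [2+2] cycloaddition of a ketene with an alkyne to a cyclobutenone. The left side holds two molecules: the ketene, whose C6 and C7 share a double bond, and the alkyne, whose C8 and C9 share a triple bond. The right side holds one molecule, `O=[C:6]1[CH:9]=[CH:8][C:7]1(C(F)(F)F)C(F)(F)F`. Its ring has four members, all of them carbon, and one of them is the carbonyl carbon. Two bonds form. C7-C8 joins the carbon bearing the trifluoromethyl groups to one end of the alkyne, and C6-C9 joins the carbonyl carbon to the other end. C7-C6 drops to a single bond. C9-C8 passes from a triple bond on the left to a double bond on the right, and it is the one double bond inside the ring. For both reaction energies the reactant side's energy is taken off the product side's: a difference between the separate, relaxed molecules of the two sides; the class is one in which two molecules become one; geometries, harmonic frequencies and energies are all computed at B3LYP-D3(BJ)/def2-SVP in the gas phase. This step's reaction energy: -45.4 kcal/mol in electronic energy, -41.2 kcal/mol with zero-point energy; the correction is +4.2 kcal/mol. Zero-point energy is what vibrations hold even at absolute zero; one molecule made from two has more vibrations than the two had together. Across all classes, over 22,029 computed steps in which two molecules become one (none larger than 28 non-hydrogen atoms), the corrections have their median at +4.5 kcal/mol; +3.4 kcal/mol to +5.6 kcal/mol holds four in five; without a class to go by, the estimate is the electronic reaction energy plus 4.5 kcal/mol, give or take 1.1 kcal/mol. That margin comes from the classes counted, most of them cycloadditions, and holds less often outside them. Among 76 counted steps of this class the median correction is +4.0 kcal/mol; +3.5 kcal/mol to +5.2 kcal/mol holds four in five; this step lies inside that range. The class's rule gives a further step's reaction energy with zero-point energy as its electronic reaction energy plus 4.0 kcal/mol, give or take 1.2 kcal/mol, as far as that range reaches from the median; the two margins come from how far the corrections scatter; the error of the level itself is in neither. Worked on this step, the rule by the count of molecules gives -40.9 kcal/mol; computed: -41.2 kcal/mol; 0.3 kcal/mol apart, inside the count's margin of 1.1 kcal/mol. By the class's rule the estimate is -45.4 kcal/mol plus 4.0 kcal/mol, or -41.4 kcal/mol: a gap of 0.2 kcal/mol to the computed -41.2 kcal/mol, inside that rule's margin of 1.2 kcal/mol; on this step the class's rule is the closer of the two.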